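Start from the drawing: `C1C[C:1]([CH3:5])=[C:9]([CH-:6][N+:7]#[C:10]C2CC2)C1>>C1C[C:1](=[CH2:5])/[C:9](=[CH:6]\[N:7]=[CH:10]\C2CC2)C1`. On the left, a five-membered ring holds the C1-C9 double bond. C1 carries a methyl group; its carbon is C5, and H5 is one of its hydrogens. C9 carries C6, a carbon with one hydrogen and a formal negative charge. C6 is bonded to N7, which has a formal positive charge, and N7 is triple-bonded to C10. On C10 sits a cyclopropyl group, and C10 has no hydrogen of its own on the left.

As drawn, from left to right, this step is a [1,6] shift of hydrogen from a methyl group, cis to the dipole on the far carbon of the vinyl group, to the nitrile carbon of a C-vinyl nitrile ylide, giving a 2-azatriene.

What has to change? H5-C5 breaks and H5-C10 forms. In the same step, C5-C1 rises to a double bond, C9-C6 rises to a double bond, C1-C9 drops to a single bond, and N7-C10 drops to a double bond. The five-membered ring and the cyclopropyl group stay as drawn.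

The first thing to pin down is where H5 stands between its two carbons at the transition state. The optimised saddle point has lengths of 1.40 Å for H5-C10 and 1.33 Å for H5-C5 at the transition state. What are these to be held against? The two ends of the path have H5-C5 at 1.11 Å at the reactant end of the path and H5-C10 at 1.11 Å at the product end of the path.

A length is one measure, and a sceptic asks for a second. By bond order is meant the Wiberg bond order in the IAO basis, by charge the IAO charge, at B3LYP-D3(BJ)/def2-SVP. How far has each of the two bonds come by that measure? The transition state has an H5-C5 bond order of 0.51 at the transition state and an H5-C10 bond order of 0.42. Put as progress, H5-C5 has made 46% of its change in bond order, and H5-C10 has made 45% of its change in bond order. H5-C5 and H5-C10 are about equally far along at the transition state, and the two bonds show a synchronicity of 0.99 at the transition state.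

Where, then, does this point lie between reactant and product? The transition state is central. Does the path pause anywhere on the way? The path has a single stage.

What of the carbon skeleton between the two ends of the hydrogen's journey? The calculation has a C5-C1 bond order of 1.26 at the transition state, a C9-C6 bond order of 1.29 and a C1-C9 bond order of 1.49. The link to nitrogen, drawn single on the right, stands with a C6-N7 bond order of 1.43.

What charge does the hydrogen carry on its way? The computed values are H5 with a charge of 0.13 e at the reactant end of the path and H5 with a charge of 0.13 e at the transition state. And the carbon that receives it? Here there is C10 with a charge of -0.04 e at the reactant end of the path and C10 with a charge of 0.02 e at the transition state.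

That leaves two questions: how high is the climb, and where does the step end? Unless the sentence names something else, read every energy as electronic energy at ωB97M-V/def2-TZVP on geometries from B3LYP-D3(BJ)/def2-SVP in the gas phase and every barrier as measured from the reactant at its lowest located minimum. The calculation gives a 17.9 kcal/mol barrier in electronic energy above the reactant at its lowest located minimum at ωB97M-V/def2-TZVP//B3LYP-D3(BJ)/def2-SVP in the gas phase. For the whole step, it arrives at a reaction energy of -23.7 kcal/mol in electronic energy between the reactant and the product, each at its lowest located minimum at ωB97M-V/def2-TZVP//B3LYP-D3(BJ)/def2-SVP in the gas phase.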